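`C/[C:6](=[CH:3]/[C:5](C(F)(F)F)=[O:4])[O:1][C:9](=O)c1ccccc1F>>C[C:6](/[CH:3]=[C:5](/C(F)(F)F)[O:4][C:9](=O)c1ccccc1F)=[O:1]`

`C/[C:6](=[CH:3]/[C:5](C(F)(F)F)=[O:4])[O:1][C:9](=O)c1ccc(Br)cc1>>C[C:6](/[CH:3]=[C:5](/C(F)(F)F)[O:4][C:9](=O)c1ccc(Br)cc1)=[O:1]`

Each of the two reactions drawn here, read from left to right, is a 1,5-shift of an acyl group between the two oxygens of an enol ester of a 1,3-dicarbonyl compound.

The single change between the two structures lies in the aryl group on C9: a 2-fluorophenyl group in the 2-fluorophenyl member, a 4-bromophenyl group in the 4-bromophenyl member. In the 2-fluorophenyl member the fluorine stands on the ring carbon adjacent to the one bonded to C9; in the 4-bromophenyl member the bromine stands on the ring carbon para to that same carbon. The rest of each reactant is built identically. C9 is the carbonyl carbon of a benzoyl unit, and its single-bonded oxygen, O1, is attached to C6. C6 carries a methyl group and is double-bonded to C3, a carbon with one hydrogen. C3 is bonded to C5, a ketone carbon that bears a trifluoromethyl group and the carbonyl oxygen O4. In both reactions the O4-C9 bond forms and the O1-C9 bond breaks. C6-O1 rises to a double bond and C5-C3 rises to a double bond, while O4-C5 drops to a single bond and C3-C6 drops to a single bond. The changed group is bonded directly to C9, the atom at which one bond forms and the other breaks. In each product, C6 is a ketone carbon bearing the methyl group and O1, and C5 carries the trifluoromethyl group and O4, which holds the benzoyl unit with its halogen in place.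

Both members' barriers are counted from the reactant at its lowest located minimum; the barriers are given at B3LYP-D3(BJ)/def2-SVP, in the gas phase, all of them; both kinds of energy are computed on one set of geometries, optimised at B3LYP-D3(BJ)/def2-SVP, with the harmonic frequencies from there; gaps of 1.0 kcal/mol or less are left uncalled; a free energy here means 298.15 K and an ideal gas at 1 atm for every molecule.

In electronic energy, the 2-fluorophenyl member has a barrier of 13.8 kcal/mol and the 4-bromophenyl member one of 16.0 kcal/mol: the 2-fluorophenyl member has the lower barrier, by 2.2 kcal/mol.

The 2-fluorophenyl member comes to a barrier of 14.0 kcal/mol in free energy, the 4-bromophenyl member to one of 16.6 kcal/mol; the gap is 2.6 kcal/mol, and the lower barrier is the 2-fluorophenyl member's.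

Going from electronic energy to free energy, the barrier of the 2-fluorophenyl member moves by +0.2 kcal/mol, that of the 4-bromophenyl member by +0.6 kcal/mol: the gap (the 4-bromophenyl member's barrier less the 2-fluorophenyl member's) goes from +2.2 kcal/mol to +2.6 kcal/mol and so moves by 0.4 kcal/mol.

Across 311 counted pairs of 235 reactions in this class, the same change of the kind of energy moves a barrier by 0.6 kcal/mol in the median and a pair's gap by 0.4 kcal/mol, sizes without sign; eight of ten gaps move by 0.7 kcal/mol or less; of the 175 pairs whose gap is called in electronic energy, the order in free energy is the same in 148, the reverse in none and too close to call in 27; this pair is one of those counted.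

Turning to a further pair of the class, the gap in electronic energy carries over to free energy as it is, within 0.7 kcal/mol in eight cases of ten; a barrier by itself moves by 0.6 kcal/mol in the median, more than a gap (0.4 kcal/mol) but less than twice as far; the 0.7 kcal/mol comes from the spread of the gaps' moves and says nothing of the error of the harmonic treatment.

Worked on this pair: a move of 0.4 kcal/mol, within the allowance of 0.7 kcal/mol; and the order stands: the lower barrier is the 2-fluorophenyl member's in electronic energy and in free energy.

How often such an estimate holds was counted on some computed cases of the class; for further cases it may hold less often.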